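`CCC[C:1]#[N+:3][S-:6].c1coc([CH:9]=[CH2:5])n1`

On any scheme I look at what hangs on the reacting carbons: here a straight propyl chain on C1 of the nitrile sulfide, and on C9 of the alkene an oxazole ring, joined through the ring carbon between its oxygen and its nitrogen: `CCC[C:1]#[N+:3][S-:6].c1coc([CH:9]=[CH2:5])n1>>CCC[C:1]1=[N:3][S:6][CH2:5][C@H:9]1c1ncco1`. The step drawn here, read from left to right, is a 1,3-dipolar cycloaddition of a nitrile sulfide to an alkene.

On the left stand two molecules. The nitrile sulfide `CCC[C:1]#[N+:3][S-:6]` is a chain of C1, N3 and S6, with a triple bond from C1 to N3, a formal plus charge on N3 and a formal minus charge on S6. The alkene `[CH2:5]=[CH:9]c1ncco1` is a vinyl group on the oxazole: C9 carries one hydrogen and the ring, and the other alkene carbon, C5, is a methylene end. On the right stands one molecule, `CCC[C:1]1=[N:3][S:6][CH2:5][C@H:9]1c1ncco1`, with no formal charges and a new five-membered ring of C1, N3, S6, C5 and C9. Two bonds are new: C1-C9 forms between the nitrile carbon and the alkene carbon bearing the oxazole, and S6-C5 forms between sulfur and the methylene end. No bond is lost outright. C9-C5 drops to a single bond, and C1-N3, drawn triple on the left, is drawn double on the right. C9 now bears a hydrogen, the oxazole ring, C1 and C5, and the drawing gives it a defined configuration.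

All energies are electronic energies in the gas phase; one set of geometries, optimised at B3LYP-D3(BJ)/def2-SVP, serves both levels; reaction energies are differences between the separate, relaxed molecules of the two sides. This step's reaction energy is -30.9 kcal/mol at B3LYP/def2-SVP and -40.4 kcal/mol at B3LYP-D3(BJ)/def2-SVP: the reaction energy shifts by -9.5 kcal/mol. Over 792 counted steps of this class, the shift has a median of -10.1 kcal/mol, eight of ten from -11.9 kcal/mol to -8.1 kcal/mol; this step, one of those counted, lies inside that span. For a further step of this class, take 10.1 kcal/mol off its reaction energy at B3LYP/def2-SVP to estimate the one at B3LYP-D3(BJ)/def2-SVP, give or take 2.0 kcal/mol, as far as that span reaches from the median; such a margin covers the move from one level to the other and says nothing of the error left at the second. Worked on this step, -30.9 kcal/mol less 10.1 kcal/mol makes -41.0 kcal/mol, against -40.4 kcal/mol at B3LYP-D3(BJ)/def2-SVP; 0.6 kcal/mol apart, inside the margin. With the geometries unchanged, a better level, ωB97M-V/def2-TZVP, gives this step a reaction energy of -48.2 kcal/mol.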